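Look at this reaction and read the groups off it: `C/[N+:6]([CH2-:7])=[CH:1]/[C:10](C)=[O:5].FC(F)C[C:2]#[CH:3]>>C[N:6]1[CH2:7][C:2](CC(F)F)=[CH:3][C@H:1]1[C:10](C)=[O:5]`. What sits on the atoms that react? C1 carries an acetyl group, made of C10 with its oxygen O5 and a methyl group, and C1 is doubly bonded to N6. N6 has the formal positive charge and carries a methyl group and also C7, the methylene end with the formal negative charge. And the other molecule? C2 of the triple bond carries a methylene group whose neighbouring carbon holds two fluorine atoms, and C3 carries only its hydrogen.

As drawn, from left to right, this step is a 1,3-dipolar cycloaddition of an azomethine ylide to an alkyne.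

Which bonds must form? Two of them: C1-C3 forms, C7-C2 forms, and a ring of five atoms closes, with N6, C7, C2, C3 and C1 in it. C3-C2, drawn triple on the left, is drawn double on the right, and C1-N6 goes from double to single.

On which structures do the energies stand? The saddle point and the minima on both sides were optimised at B3LYP-D3(BJ)/def2-SVP in gas phase, and in the transition state found there the acetyl carbonyl group is s-cis to the reacting C1-N6 double bond. Every other level here is a single point on those geometries. That leaves you two questions. How high is the barrier at each level? And how far does each level lie from the level of the geometry?

A word on the bookkeeping: unless something else is named, barriers are counted from the separated molecules and given in electronic energy, in the gas phase, at B3LYP-D3(BJ)/def2-SVP. What does the geometry's own level give? The calculation arrives at a barrier that comes to 2.9 kcal/mol above the separated molecules, in electronic energy at B3LYP-D3(BJ)/def2-SVP in the gas phase. Now keep the geometries and take the single points, one name after another. The first of them carries a barrier that comes to 4.8 kcal/mol above the separated molecules, in electronic energy at M06-2X/6-311+G(d,p)//B3LYP-D3(BJ)/def2-SVP in the gas phase. With the next basis set you meet a barrier that comes to 6.5 kcal/mol above the separated molecules, in electronic energy at M06-2X/def2-TZVP//B3LYP-D3(BJ)/def2-SVP in the gas phase. And the remaining level? There you find a barrier that comes to 5.0 kcal/mol above the separated molecules, in electronic energy at ωB97X-D/def2-SVP//B3LYP-D3(BJ)/def2-SVP in the gas phase.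

Now turn to the two ends of the step. The geometry's own level yields a reaction energy that comes to -69.9 kcal/mol between the separate, relaxed molecules of the two sides, in electronic energy at B3LYP-D3(BJ)/def2-SVP in the gas phase. The first single point carries a reaction energy that comes to -69.3 kcal/mol between the separate, relaxed molecules of the two sides, in electronic energy at M06-2X/6-311+G(d,p)//B3LYP-D3(BJ)/def2-SVP in the gas phase. Next comes a reaction energy that comes to -67.0 kcal/mol between the separate, relaxed molecules of the two sides, in electronic energy at M06-2X/def2-TZVP//B3LYP-D3(BJ)/def2-SVP in the gas phase. The remaining level yields a reaction energy that comes to -78.6 kcal/mol between the separate, relaxed molecules of the two sides, in electronic energy at ωB97X-D/def2-SVP//B3LYP-D3(BJ)/def2-SVP in the gas phase.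

So how large is each shift in the barrier? Take the levels in the same order as before. To begin with, set against B3LYP-D3(BJ)/def2-SVP, M06-2X/6-311+G(d,p)//B3LYP-D3(BJ)/def2-SVP raises the barrier, counted from the separated molecules, by 1.9 kcal/mol; both barriers are in electronic energy in the gas phase. Then, set against B3LYP-D3(BJ)/def2-SVP, M06-2X/def2-TZVP//B3LYP-D3(BJ)/def2-SVP raises the barrier, counted from the separated molecules, by 3.6 kcal/mol; both barriers are in electronic energy in the gas phase. Finally, set against B3LYP-D3(BJ)/def2-SVP, ωB97X-D/def2-SVP//B3LYP-D3(BJ)/def2-SVP raises the barrier, counted from the separated molecules, by 2.1 kcal/mol; both barriers are in electronic energy in the gas phase.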